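`C/[N+:2]([O-:7])=[CH:9]/c1ccccc1Cl.[CH:8]#[CH:6]>>C[N:2]1[O:7][CH:6]=[CH:8][C@H:9]1c1ccccc1Cl`

`CC(=O)/[CH:9]=[N+:2](/C)[O-:7].[CH:8]#[CH:6]>>CC(=O)[C@@H:9]1[N:2](C)[O:7][CH:6]=[CH:8]1`

One class holds both reactions shown: taken from left to right as drawn, either one is a 1,3-dipolar cycloaddition of a nitrone to an alkyne.

The single change between the two reactions is the group on C9: the 2-chlorophenyl member carries a 2-chlorophenyl ring there, the acetyl member an acetyl group. On the left-hand side of each reaction stand two separate molecules. One is the nitrone, with a double bond C9-N2, a formal positive charge on N2 and a formal negative charge on O7, which is bonded to N2. The other is the alkyne, whose atoms C8 and C6 share a triple bond. The right-hand side of each reaction holds one molecule, a five-membered ring of C9, N2, O7, C6 and C8, with no formal charges. Two bonds are new there: C9-C8 forms, and O7-C6 forms. No bond is gone. C9-N2 drops to a single bond, and C8-C6 stands as a double bond. In the 2-chlorophenyl member a carbon of the phenyl ring is bonded directly to C9, with the chlorine on the neighbouring ring carbon; in the acetyl member the carbonyl carbon is bonded directly to C9. On each side of both reactions, the changed group thus stands on an atom whose bonds change: C9, at the end of the double bond to N2 on the left-hand side and joined to N2 and C8 in the ring on the right-hand side.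

What is compared throughout is the electronic reaction energy in the gas phase; the four numbers rest on the structures optimised at B3LYP-D3(BJ)/def2-SVP; right-hand side less left-hand side, taken between the separate, relaxed molecules of the two sides: that is either member's reaction energy; lower means further towards the negative; at 1.0 kcal/mol or less apart, two reaction energies are too close to call.

The reaction energies at B3LYP/def2-SVP are -40.1 kcal/mol (the 2-chlorophenyl member) and -42.8 kcal/mol (the acetyl member); the difference comes to 2.7 kcal/mol, and the lower value belongs to the acetyl member.

The 2-chlorophenyl member's reaction energy at B3LYP-D3(BJ)/def2-SVP amounts to -46.0 kcal/mol, the acetyl member's to -48.0 kcal/mol; the acetyl member's reaction energy is the lower of the two, by 2.0 kcal/mol.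

On paper, the acetyl member's reaction forwards and the 2-chlorophenyl member's backwards add up to an exchange, whose energy is the acetyl member's reaction energy less the 2-chlorophenyl member's.

Putting B3LYP-D3(BJ)/def2-SVP in place of B3LYP/def2-SVP shifts the 2-chlorophenyl member's reaction energy by -5.9 kcal/mol and the acetyl member's by -5.2 kcal/mol: the difference goes from -2.7 kcal/mol to -2.0 kcal/mol, a change of 0.7 kcal/mol.

In this class, where 482 pairs of 461 reactions are counted, 0.6 kcal/mol is the median size of a difference's change, 6.6 kcal/mol that of a reaction energy's shift; in eight pairs out of ten the change is 1.2 kcal/mol or less; for the 345 pairs that can be ranked at B3LYP/def2-SVP, the ranking at B3LYP-D3(BJ)/def2-SVP is the same in 291, reversed in 1 and too close to call in 53; this pair is one of the pairs counted for the class.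

If a pair is a new one of this class, the difference at B3LYP-D3(BJ)/def2-SVP can be put equal to the one at B3LYP/def2-SVP, a rule that is off by 1.2 kcal/mol or less eight times out of ten; the lower member stays the lower in 291 of 345 pairs that can be ranked; a difference changes by 0.6 kcal/mol in the median, a reaction energy on its own shifts by 6.6 kcal/mol: at least twice as much; agreement between the two settings is counted; the accuracy of either level is a separate matter.

Held against that rule, this pair's difference changes by 0.7 kcal/mol, within the rule's 1.2 kcal/mol; the acetyl member stays the lower member, at B3LYP/def2-SVP and at B3LYP-D3(BJ)/def2-SVP.

How often such an estimate holds was counted on some computed cases of the class; for further cases it may hold less often.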